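`C=C[C:8]#[N+:1][O-:2].[CH2:6]=[S:4]`

One position changes in this series: the group on C8. Six groups are tried there: vinyl, trifluoromethyl, hydrogen, bromo, chloro and methyl. The partner stays the same throughout, `C=S`. Draw out the vinyl member and the job is plain to see: `C=C[C:8]#[N+:1][O-:2].[CH2:6]=[S:4]>>C=C[C:8]1=[N:1][O:2][CH2:6][S:4]1`. Two bonds form, C8-S4 and O2-C6, and the atoms C8, N1, O2, C6 and S4 end up in one ring of five atoms. Along the way C8-N1 drops to a double bond and S4-C6 drops to a single bond. All six members share this bond work, and in all six the reacting atoms form a ring of five atoms at the transition state.

What differs sits right on a reacting atom: the group is attached directly to C8. Three members put a carbon there: vinyl (`C=CC#[N+][O-]`), trifluoromethyl (`[O-][N+]#CC(F)(F)F`) and methyl (`CC#[N+][O-]`). Two put a halogen there: bromo (`[O-][N+]#CBr`) and chloro (`[O-][N+]#CCl`). The hydrogen member (`C#[N+][O-]`) carries neither. So what does swapping that group do to the climb, and what else changes from one member to the next?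

Energies need a stated basis: the level is ωB97M-V/def2-TZVP//B3LYP-D3(BJ)/def2-SVP in the gas phase and the energies are given in electronic energy, unless something else is named; a barrier is counted from the separated molecules. The highest barriers in electronic energy above the separated molecules at ωB97M-V/def2-TZVP//B3LYP-D3(BJ)/def2-SVP in the gas phase in the series are about the same: 3.4 kcal/mol for the hydrogen member and 2.8 kcal/mol for the trifluoromethyl member. For the two halogen members, the barrier in electronic energy above the separated molecules at ωB97M-V/def2-TZVP//B3LYP-D3(BJ)/def2-SVP in the gas phase for the bromo member, 0.9 kcal/mol, and that for the chloro member, -0.1 kcal/mol, are about the same. The carbon groups still to place start with a 1.0 kcal/mol barrier in electronic energy above the separated molecules at ωB97M-V/def2-TZVP//B3LYP-D3(BJ)/def2-SVP in the gas phase for the vinyl member. Beside it stands a 0.9 kcal/mol barrier in electronic energy above the separated molecules at ωB97M-V/def2-TZVP//B3LYP-D3(BJ)/def2-SVP in the gas phase for the methyl member. Over all six, the calculation spans a range of 3.5 kcal/mol between the lowest and the highest value of the barrier in electronic energy above the separated molecules at ωB97M-V/def2-TZVP//B3LYP-D3(BJ)/def2-SVP in the gas phase in the series.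

Now the bonds at the saddle point. As a yardstick, the bond orders are of Wiberg's kind, in the IAO basis, at B3LYP-D3(BJ)/def2-SVP. The transition state is early in all six members. How far have the two forming bonds come in each case? For the halogens, on average the two forming bonds stand at 16% of their change in bond order at the transition state of the chloro member, and on average the two forming bonds stand at 19% of their change in bond order at the transition state of the bromo member. Turning to the trifluoromethyl and hydrogen members, on average the two forming bonds stand at 22% of their change in bond order at the transition state of the trifluoromethyl member, and on average the two forming bonds stand at 23% of their change in bond order at the transition state of the hydrogen member. The vinyl and methyl members complete the set: on average the two forming bonds stand at 23% of their change in bond order at the transition state of the vinyl member, and on average the two forming bonds stand at 23% of their change in bond order at the transition state of the methyl member.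

Do the two new bonds share the work evenly? At the transition state of the vinyl member, C8-S4 and O2-C6 are about equally far along, and O2-C6 and C8-S4 are about equally far along at the transition state of the methyl member. With the halogens, C8-S4 and O2-C6 are about equally far along at the transition state of the chloro member, and C8-S4 and O2-C6 are about equally far along at the transition state of the bromo member. For the two remaining members the calculation gives a synchronicity of 0.94 at the transition state of the hydrogen member and a synchronicity of 0.92 at the transition state of the trifluoromethyl member.

Now the whole step, from the separate molecules to the finished ring. Taking the groups in the order they were named, we start with a reaction energy for the vinyl member of -51.1 kcal/mol in electronic energy between the separate, relaxed molecules of the two sides at ωB97M-V/def2-TZVP//B3LYP-D3(BJ)/def2-SVP in the gas phase. Next comes a reaction energy for the trifluoromethyl member of -54.5 kcal/mol in electronic energy between the separate, relaxed molecules of the two sides at ωB97M-V/def2-TZVP//B3LYP-D3(BJ)/def2-SVP in the gas phase. Then there is a reaction energy for the hydrogen member of -49.9 kcal/mol in electronic energy between the separate, relaxed molecules of the two sides at ωB97M-V/def2-TZVP//B3LYP-D3(BJ)/def2-SVP in the gas phase. The halogens bring a reaction energy for the bromo member of -56.3 kcal/mol in electronic energy between the separate, relaxed molecules of the two sides at ωB97M-V/def2-TZVP//B3LYP-D3(BJ)/def2-SVP in the gas phase. Beside that stands a reaction energy for the chloro member of -59.0 kcal/mol in electronic energy between the separate, relaxed molecules of the two sides at ωB97M-V/def2-TZVP//B3LYP-D3(BJ)/def2-SVP in the gas phase. The set closes with a reaction energy for the methyl member of -50.2 kcal/mol in electronic energy between the separate, relaxed molecules of the two sides at ωB97M-V/def2-TZVP//B3LYP-D3(BJ)/def2-SVP in the gas phase. Does the reaction energy go along with the barrier here?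

Among the six members, in six of the eight pairs that differ in both, the lower barrier in electronic energy above the separated molecules at ωB97M-V/def2-TZVP//B3LYP-D3(BJ)/def2-SVP in the gas phase goes with the lower reaction energy between the separate, relaxed molecules of the two sides, in the other two with the higher; in one further pair the barrier differs though the reaction energy does not.

Now one distance, taken member by member. Among the carbon groups the optimised structures have C8-S4 measuring 2.51 Å at the transition state of the vinyl member, C8-S4 measuring 2.47 Å at the transition state of the trifluoromethyl member and C8-S4 measuring 2.49 Å at the transition state of the methyl member. The other three have C8-S4 measuring 2.46 Å at the transition state of the hydrogen member, C8-S4 measuring 2.55 Å at the transition state of the bromo member and C8-S4 measuring 2.58 Å at the transition state of the chloro member. Does the C8-S4 distance go along with the barrier here?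

Among the six members, in every pair that differs in both, the lower barrier in electronic energy above the separated molecules at ωB97M-V/def2-TZVP//B3LYP-D3(BJ)/def2-SVP in the gas phase goes with the longer C8-S4 distance at the transition state; in two further pairs the barrier differs though that distance does not.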